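Question: how far does the barrier of the following step differ from one level of theory to the next?

The step is `C[C-:3]=[N+:2]=[CH:4][NH:9][CH3:5]>>[H]/[N:9]=[CH:4]/[N:2]=[C:3](C)[CH3:5]`. On the left, C3 carries one methyl group and a formal negative charge, and it stands on N2, which carries a formal positive charge. N2 is double-bonded to both C3 and C4. C4 carries one hydrogen and a single bond to N9, and N9 carries one hydrogen and the methyl group C5. On the right, C3 carries two methyl groups, one of them C5, and keeps its double bond to N2. N9 keeps its hydrogen, and both formal charges are gone.

Reading the two sides against each other, the methyl group C5 has moved from N9 to C3. The C5-C3 bond forms and the C5-N9 bond breaks in the same step. C4-N9 rises to a double bond, and C4-N2 drops to a single bond.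

The saddle point of this step and the minima on both sides were optimised at B3LYP-D3(BJ)/def2-SVP in the gas phase. On those geometries, B3LYP/def2-SVP and M06-2X/def2-TZVP are single points.

What does going from the geometry's own level to each of the other two do to the barrier? How high is the barrier at each of the three? And what reaction energy belongs to each?

What follows is electronic energy at B3LYP-D3(BJ)/def2-SVP in the gas phase wherever nothing else is named, with each barrier counted from the minimum at the reactant end of the path. Take the shifts, one functional after the other. At B3LYP-D3(BJ)/def2-SVP, in electronic energy, the D3(BJ) dispersion term lowers the barrier, counted from the minimum at the reactant end of the path, by 1.2 kcal/mol. Next, going from B3LYP-D3(BJ)/def2-SVP to M06-2X/def2-TZVP//B3LYP-D3(BJ)/def2-SVP, in electronic energy in the gas phase, raises the barrier, counted from the minimum at the reactant end of the path, by 2.6 kcal/mol.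

Now the barriers themselves, from the geometry's own level onward. Keeping the structures of the saddle point and of the minima on both sides as B3LYP-D3(BJ)/def2-SVP gave them, the barrier in electronic energy above the minimum at the reactant end of the path in the gas phase is 53.5 kcal/mol at B3LYP-D3(BJ)/def2-SVP, 54.7 kcal/mol at B3LYP/def2-SVP and 56.1 kcal/mol at M06-2X/def2-TZVP.

The reaction energy belongs to the two minima, the structures on the left and on the right of the step. The calculation puts the step at a reaction energy in electronic energy between the minima at the two ends of the path at B3LYP-D3(BJ)/def2-SVP in the gas phase that comes to -39.0 kcal/mol. Beside it stands a reaction energy in electronic energy between the minima at the two ends of the path at B3LYP/def2-SVP//B3LYP-D3(BJ)/def2-SVP in the gas phase that comes to -38.0 kcal/mol. The third entry is a reaction energy in electronic energy between the minima at the two ends of the path at M06-2X/def2-TZVP//B3LYP-D3(BJ)/def2-SVP in the gas phase that comes to -42.7 kcal/mol.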